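`CC(=O)OCc1ccc[c:9]([C:7](=O)[N:4]=[N+:6]=[N-:1])c1`

One bond has to be made and two have to be broken: C9-N4 forms, C9-C7 breaks and N4-N6 breaks. The reaction as drawn is `CC(=O)OCc1ccc[c:9]([C:7](=O)[N:4]=[N+:6]=[N-:1])c1>>CC(=O)OCc1ccc[c:9]([N:4]=[C:7]=O)c1.[N:6]#[N:1]`. As drawn, from left to right, this step is a Curtius rearrangement.

Read the drawing atom by atom. C9 is a ring carbon that carries the carbonyl carbon C7. C7 keeps its oxygen on both sides and is bound to N4, the inner end of the chain of three nitrogens N4, N6, N1. The drawing puts a formal positive charge on N6 and a formal negative charge on N1. On the product side N4 stands on C9 and is doubly bound to C7, while N6 and N1 leave as a separate molecule of dinitrogen. The ring carbon C9 thus moves from C7 to N4. C7-N4 rises to a double bond, and N6-N1 rises to a triple bond. The ester group on the methylene carbon is drawn alike on both sides.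

Energies and bond orders now come in. The level is B3LYP-D3(BJ)/def2-SVP in the gas phase and the energies are given in electronic energy, unless something else is named; a barrier is counted from the minimum at the reactant end of the path. By bond order is meant the Wiberg bond order in the IAO basis, by charge the IAO charge. Which point of the path carries the transition state? The transition state comes at 22% of the stretch of the path in which the bonds change.

How high is the climb to it? The calculation finds a barrier in electronic energy above the minimum at the reactant end of the path at B3LYP-D3(BJ)/def2-SVP in the gas phase that comes to 40.9 kcal/mol. Right beside it stands a barrier in electronic energy above the minimum at the reactant end of the path at ωB97M-V/def2-TZVP//B3LYP-D3(BJ)/def2-SVP in the gas phase that comes to 31.8 kcal/mol.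

How far have the changing bonds come there? Judged by how far the bond changes have come at the transition state, 34% on average (under 40% early, over 60% late), the transition state is early; the per cent of the stretch says where it lies on the way, which is another measure. For the atoms, look at N4 and its two neighbours in this change, C9 and N6. 25% into the stretch of the path in which the bonds change, the electronic energy at B3LYP-D3(BJ)/def2-SVP in the gas phase stands at 40.6 kcal/mol above the minimum at the reactant end of the path; C9-N4 is 2.08 Å long (bond order 0.22), C9-C7 is 1.56 Å long (0.77), N4-N6 is 1.81 Å long (0.43).

Do C9-N4, C9-C7 and N4-N6 change together, or one after the other? Along the path N4-N6 changes before C9-N4. Along the path N4-N6 changes before C9-C7. C9-N4, C9-C7 and N4-N6 each have a mark of their own along the path. N4-N6 reaches half of its change at 17% of the stretch of the path in which the bonds change. C9-N4 reaches half of its change at 44% of that stretch, and C9-C7 reaches half of its change at 44% of that stretch. The path runs in one stage.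

Now take C9 with C7 and N4 once more, and N6 beside them. 99% into the stretch of the path in which the bonds change, the electronic energy at B3LYP-D3(BJ)/def2-SVP in the gas phase stands at 29.7 kcal/mol below the minimum at the reactant end of the path; C9-N4 is 1.44 Å long (bond order 0.95), C9-C7 is 2.14 Å long (0.05), N4-N6 is 2.71 Å long (0.01). At 99% of that stretch the path is not yet at its end: the energy there lies 16.5 kcal/mol above the minimum at the product end of the path. The calculation gives a reaction energy in electronic energy between the minima at the two ends of the path at B3LYP-D3(BJ)/def2-SVP in the gas phase that comes to -46.2 kcal/mol. With the geometries unchanged, a better level, ωB97M-V/def2-TZVP, gives this step a reaction energy of -54.1 kcal/mol.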